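Let us start with what is drawn. The azide `COC[N:4]=[N+:2]=[N-:9]` carries a methoxymethyl group on N4, with N2 in the middle and N9 at the open end. The alkene `[CH2:3]=[CH:8]COC` carries a methoxymethyl group on C8, and C3 is a bare methylene end. N4-C8 forms and N9-C3 forms, so the product `COC[C@@H]1CN=NN1COC` holds a ring of five atoms with both methoxymethyl groups on neighbouring ring positions.

What would one say with no computer at hand? The forecaster reasoned that both methoxymethyl groups act as plain alkyl groups, so that neither partner should be activated toward the other. It reasoned that neither frontier orbital gap would be narrow, and it expected the pairing of the two substituted atoms to add something to the climb. For the reaction energy the forecaster argued that two sigma bonds would replace weaker pi bonds, so the step should run downhill, though it thought that giving up the stabilisation of the dipole would limit the release.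

Now we need a convention: unless something else is named, an energy here is an electronic energy at ωB97M-V/def2-TZVP on geometries from B3LYP-D3(BJ)/def2-SVP in the gas phase, and a barrier is counted from the separated molecules. At the saddle point we find a barrier in electronic energy above the separated molecules at ωB97M-V/def2-TZVP//B3LYP-D3(BJ)/def2-SVP in the gas phase that comes to 20.0 kcal/mol. On the climb, the blind forecast of 23.0 kcal/mol for the barrier in electronic energy above the separated molecules at ωB97M-V/def2-TZVP//B3LYP-D3(BJ)/def2-SVP in the gas phase lies 3.0 kcal/mol over the calculated value. The blind forecast of -22.0 kcal/mol for the reaction energy in electronic energy between the separate, relaxed molecules of the two sides at ωB97M-V/def2-TZVP//B3LYP-D3(BJ)/def2-SVP in the gas phase lies 12.1 kcal/mol over the calculated value.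

Next we walk through the kinds of energy. With zero-point energy we write down a barrier in electronic energy with zero-point energy above the separated molecules at ωB97M-V/def2-TZVP//B3LYP-D3(BJ)/def2-SVP in the gas phase that comes to 21.3 kcal/mol. The enthalpy version is a barrier in enthalpy above the separated molecules at ωB97M-V/def2-TZVP//B3LYP-D3(BJ)/def2-SVP in the gas phase that comes to 20.7 kcal/mol. Then comes a barrier in free energy (harmonic, 1 atm) above the separated molecules at ωB97M-V/def2-TZVP//B3LYP-D3(BJ)/def2-SVP in the gas phase that comes to 33.9 kcal/mol. The treatment of low modes after Grimme places each vibration's entropy between that of a harmonic oscillator and that of a free rotor, closer to the rotor the softer the vibration, while zero-point energy and enthalpy stay harmonic. With it we get a barrier in free energy (low modes after Grimme, 1 atm) above the separated molecules at ωB97M-V/def2-TZVP//B3LYP-D3(BJ)/def2-SVP in the gas phase that comes to 34.6 kcal/mol. With the other standard state the board shows a barrier in free energy (low modes after Grimme, 1 M) above the separated molecules at ωB97M-V/def2-TZVP//B3LYP-D3(BJ)/def2-SVP in the gas phase that comes to 32.7 kcal/mol.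

Same geometries, other levels: the barrier in electronic energy above the separated molecules in the gas phase, always with the saddle point and the minima on both sides as optimised at B3LYP-D3(BJ)/def2-SVP, comes to 13.0 kcal/mol at B3LYP-D3(BJ)/def2-SVP, 16.8 kcal/mol at PBE0-D3(BJ)/def2-TZVP, 17.1 kcal/mol at ωB97X-D/def2-SVP, 21.4 kcal/mol at ωB97X-D/def2-TZVP and 20.0 kcal/mol at ωB97M-V/def2-TZVP. Finally the media: going from the gas phase to a conductor-like polarizable continuum model of toluene at B3LYP-D3(BJ)/def2-SVP, in electronic energy, moves the barrier, counted from the separated molecules, by 0.6 kcal/mol, which counts as about the same. For the second medium, going from the gas phase to a conductor-like polarizable continuum model of acetonitrile at B3LYP-D3(BJ)/def2-SVP, in electronic energy, raises the barrier, counted from the separated molecules, by 1.1 kcal/mol.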